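The bonds that have to be made and broken lie between the labelled atoms of the reaction as drawn: `C[C:1]1(C)[CH:8]=[CH:3][CH:5]=[C:7](c2cccc(C#N)c2)[S:6]1>>C[C:1](C)=[CH:8]/[CH:3]=[CH:5]\[C:7](c1cccc(C#N)c1)=[S:6]`. As drawn, from left to right, this step is a six-electron ring opening of a 2H-thiopyran, in which the bond from sulfur to the saturated ring carbon breaks, to an open-chain thiocarbonyl compound with a cis middle double bond.

The reactant holds a six-membered ring of five carbons and one sulfur, which runs S6, C1, C8, C3, C5, C7 and back to S6. C1 is the saturated ring carbon, and besides its ring bonds to S6 and C8 it bears two methyl groups. The ring has its double bonds at C8-C3 and C5-C7, with the single bond C3-C5 between them. C8, C3 and C5 each carry one hydrogen. C7 is the ring carbon bonded to S6 on the other side of the sulfur from C1, and it bears a phenyl ring with a cyano group meta to the point of attachment.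

S6-C1 is the one bond that breaks, and the ring opens there. S6-C7 rises to a double bond, which gives a thiocarbonyl group with a terminal sulfur on the aryl-bearing C7. C1-C8 rises to a double bond, and C1 now stands at the far end of the open chain as an alkene carbon with its two methyl groups. C3-C5 rises to a double bond, the cis one in the middle of the chain, with C8 and C7 on the same side of it. C8-C3 and C5-C7 each drop to a single bond.

Counted from the reactant at its lowest located minimum: electronic energies, gas phase, geometries from B3LYP-D3(BJ)/def2-SVP throughout. The barrier of this step: 25.0 kcal/mol at B3LYP-D3(BJ)/def2-SVP; 25.2 kcal/mol at B3LYP-D3(BJ)/def2-TZVP; the move, +0.2 kcal/mol. The median move among 290 steps of its class computed alike is +0.3 kcal/mol; the middle eight tenths reach from +0.1 kcal/mol to +0.7 kcal/mol: this step lies inside that span. At +0.3 kcal/mol the class's median move adds little, so the allowance matters most; the barrier at B3LYP-D3(BJ)/def2-TZVP of a next step computed alike is estimated by its barrier at B3LYP-D3(BJ)/def2-SVP with the class's median added, give or take 0.4 kcal/mol: in the class itself that held for eight of ten or more of the steps. This step's own two misses: 0.2 kcal/mol with nothing added, 0.1 kcal/mol with the median added (25.3 kcal/mol against 25.2 kcal/mol); the second is within the allowance. This step belongs to the 290 steps counted. B3LYP-D3(BJ)/def2-TZVP puts this step's barrier too low: on the same geometries ωB97M-V/def2-TZVP gives 32.7 kcal/mol.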